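`[CH2:3]=[NH+:6][CH2-:1].C[C:5](C)=[CH:4]OC(F)(F)F>>C[C:5]1(C)[CH2:3][NH:6][CH2:1][C@H:4]1OC(F)(F)F`

`[CH2:3]=[NH+:6][CH2-:1].C[C:5](C)=[CH:4]C(F)(F)F>>C[C:5]1(C)[CH2:3][NH:6][CH2:1][C@@H:4]1C(F)(F)F`

The pair shown is made of two reactions of a single class: from left to right as drawn, a 1,3-dipolar cycloaddition of an azomethine ylide to an alkene each time.

The single change between the two structures is the group on C4: a trifluoromethoxy group, bound through its oxygen, in the trifluoromethoxy member, and a trifluoromethyl group, bound through its carbon, in the trifluoromethyl member. Each left-hand side holds two molecules. One is the azomethine ylide, a chain of three atoms in which C3 is double-bonded to N6, N6 carries a formal positive charge and C1 a formal negative charge. The other is an alkene with a double bond between C4 and C5, and C5 bears two methyl groups. Each right-hand side holds one neutral molecule, with a five-membered ring running C1, N6, C3, C5, C4. Two bonds absent from the left-hand side form in both reactions: the new bond C3-C5 and the new bond C1-C4. C3-N6 drops to a single bond, and C5-C4 drops to a single bond. The two formal charges are absent on the right-hand side. The changed group sits directly on an atom whose bonds change. On the left-hand side that atom, C4, is an alkene carbon; on the right-hand side C4 is a ring carbon, bound to C1 and C5 by single bonds.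

Lower means more negative or less positive, and a lower member is named only where the two differ by more than 1.0 kcal/mol; the four numbers rest on the structures optimised at B3LYP-D3(BJ)/def2-SVP, on which the harmonic frequencies are computed at the same level; either member's reaction energy is a difference between the separate, relaxed molecules of the two sides: right-hand side less left-hand side; what is compared throughout is the reaction energy at B3LYP-D3(BJ)/def2-SVP in the gas phase; free energy is meant at 298.15 K, with each molecule as an ideal gas at 1 atm; where two molecules become one, the free motion of two is traded for vibration in one, and the entropy so lost puts the reaction energy in free energy above the electronic one. For the reaction energy in electronic energy the calculation returns -64.9 kcal/mol for the trifluoromethoxy member and -66.6 kcal/mol for the trifluoromethyl member; the trifluoromethyl member's reaction energy is the lower of the two, by 1.7 kcal/mol. In free energy, -45.6 kcal/mol is computed as the reaction energy of the trifluoromethoxy member, -46.7 kcal/mol as that of the trifluoromethyl member, so that the trifluoromethyl member lies 1.1 kcal/mol lower. The difference, the trifluoromethyl member's reaction energy less the trifluoromethoxy member's, is what a formal exchange would cost or give: the trifluoromethyl member's reaction forwards together with the trifluoromethoxy member's backwards. The step from electronic energy to free energy changes the reaction energy of the trifluoromethoxy member by +19.3 kcal/mol and that of the trifluoromethyl member by +19.9 kcal/mol; the difference between the two changes by 0.6 kcal/mol, from -1.7 kcal/mol to -1.1 kcal/mol. For this class the count runs over 381 pairs, which draw on 354 reactions: the median shift of a reaction energy is 18.6 kcal/mol in size, the median change of a difference 0.5 kcal/mol; eight in ten differences change by 1.0 kcal/mol or less; of 298 pairs with a lower member in electronic energy, that member is still the lower in free energy in 278, the other one in none, and the call is too close in 20; that count includes this pair. On a further pair from this class, carry the difference in electronic energy over unchanged; eight times out of ten the difference in free energy lies within 1.0 kcal/mol of that; the lower member stays the lower in 278 of 298 pairs that can be ranked; the 0.5 kcal/mol of a difference compares with 18.6 kcal/mol for a reaction energy on its own: at least double; the 1.0 kcal/mol reflects how the differences scatter, not how accurate the harmonic treatment is. Carried over unchanged, this pair's difference would be off by 0.6 kcal/mol, within the 1.0 kcal/mol allowed; the trifluoromethyl member stays the lower member, in electronic energy and in free energy.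

How often such an estimate holds was counted on some computed cases of the class; for further cases it may hold less often.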